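Start with what sits on the reacting atoms in `Br[c:6]1[cH:9][cH:4]o[cH:7]1.FC(F)(F)/[N:8]=[CH:2]/c1ccccc1>>FC(F)(F)[N:8]1[C@H:7]2O[C@H:4]([CH:9]=[C:6]2Br)[C@H:2]1c1ccccc1`. In the five-membered ring, oxygen joins C4 and C7, and bromine stands on C6, right next to C7. C4 carries a hydrogen, and its carbon neighbour C9 carries a hydrogen too. On the other partner, N8 carries a trifluoromethyl group, and C2 carries a phenyl group and a hydrogen. As drawn, from left to right, this step is a hetero-Diels-Alder reaction of a diene with a heterodienophile. Two bonds form, C4-C2 and C7-N8. C2-N8 drops to a single bond, and C9-C6 rises to a double bond.

The forecaster reasoned that the trifluoromethyl group and the phenyl group would make the imine a decent partner for the furan ring. It reasoned that the bromine would blunt the ring's reactivity slightly. The forecaster argued that giving up the intact furan ring would cost energy. The forecaster expected a barrier from that cost. It thought the carbon-nitrogen double bond would leave the adduct less stabilized than an all-carbon analogue. The forecaster concluded that the reaction would still release electronic energy.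

Now for the numbers. For what follows, unless the sentence names something else, read every energy as electronic energy at ωB97M-V/def2-TZVP on geometries from B3LYP-D3(BJ)/def2-SVP in the gas phase and every barrier as measured from the separated molecules. The calculation follows the exo transition state, where the reacting atoms form a ring of six atoms. This saddle point has a 23.1 kcal/mol barrier at ωB97M-V/def2-TZVP//B3LYP-D3(BJ)/def2-SVP in the gas phase, in electronic energy, above the separated molecules. The blind forecast of 23.0 kcal/mol for the barrier in electronic energy above the separated molecules at ωB97M-V/def2-TZVP//B3LYP-D3(BJ)/def2-SVP in the gas phase lies 0.1 kcal/mol under the calculated value and counts as a hit.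

The same saddle point can be quoted in several kinds of energy, and a practical chemist should know which one is on the page. Zero-point energy comes in next, with a 23.9 kcal/mol barrier at ωB97M-V/def2-TZVP//B3LYP-D3(BJ)/def2-SVP in the gas phase, in electronic energy with zero-point energy, above the separated molecules. Enthalpy gives a 23.4 kcal/mol barrier at ωB97M-V/def2-TZVP//B3LYP-D3(BJ)/def2-SVP in the gas phase, in enthalpy, above the separated molecules. Free energy brings a 38.2 kcal/mol barrier at ωB97M-V/def2-TZVP//B3LYP-D3(BJ)/def2-SVP in the gas phase, in free energy (harmonic, 1 atm), above the separated molecules.

The treatment of low modes after Grimme gives each vibration an entropy between that of a harmonic oscillator and that of a free rotor, closer to the rotor the softer the vibration, while zero-point energy and enthalpy stay harmonic. With that treatment the step shows a 38.8 kcal/mol barrier at ωB97M-V/def2-TZVP//B3LYP-D3(BJ)/def2-SVP in the gas phase, in free energy (low modes after Grimme, 1 atm), above the separated molecules. The standard state comes next, with a 36.3 kcal/mol barrier at ωB97M-V/def2-TZVP//B3LYP-D3(BJ)/def2-SVP in the gas phase, in free energy (harmonic, 1 M), above the separated molecules. The figure to carry away for this treatment is a 37.0 kcal/mol barrier at ωB97M-V/def2-TZVP//B3LYP-D3(BJ)/def2-SVP in the gas phase, in free energy (low modes after Grimme, 1 M), above the separated molecules.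

That leaves where the step leads. The step has a reaction energy of -4.6 kcal/mol at ωB97M-V/def2-TZVP//B3LYP-D3(BJ)/def2-SVP in the gas phase, in electronic energy, between the separate, relaxed molecules of the two sides. The blind forecast of -9.0 kcal/mol for the reaction energy in electronic energy between the separate, relaxed molecules of the two sides at ωB97M-V/def2-TZVP//B3LYP-D3(BJ)/def2-SVP in the gas phase lies 4.4 kcal/mol under the calculated value. The path shows a reaction energy of 2.8 kcal/mol at ωB97M-V/def2-TZVP//B3LYP-D3(BJ)/def2-SVP in the gas phase, in electronic energy, between the minima at the two ends of the path. The geometry method gives a reaction energy of 8.4 kcal/mol at B3LYP-D3(BJ)/def2-SVP in the gas phase, in electronic energy, between the minima at the two ends of the path.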